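On seeing the structures, the eye goes to the sulfur of one molecule and the peroxide unit of the other: `C[S:2]CCc1cccnc1.FC(F)(F)[C:3](=[O:5])[O:7][OH:4]>>C[S@:2](CCc1cccnc1)=[O:4].FC(F)(F)[C:3]([OH:5])=[O:7]`. The step drawn here, read from left to right, is an oxidation of a sulfide or thiophene at sulfur by a peracid. The barrier is computed for the neutral sulfide and the neutral peracid in the gas phase, so it gives no rate, and this step alone does not show how a sulfide compares with its sulfoxide. Partner A is `C[S:2]CCc1cccnc1`, which bears S2, and partner B is `[O:5]=[C:3]([O:7][OH:4])C(F)(F)F`, which bears H4, C3, O4, O5 and O7. As drawn, S2 carries a methyl group and a two-carbon chain that ends on a pyridine ring. The carbonyl carbon C3 bears a trifluoromethyl group and the peroxide unit, which runs through O7 to O4, and O4 carries H4. The drawn change touches four bonds: S2-O4 and H4-O5 form, while O4-H4 and O4-O7 break. So O4 passes to sulfur, H4 passes to the carbonyl oxygen O5, and the peracid leaves as a carboxylic acid.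

The forecaster reasoned that the sulfur of this sulfide should act as a good nucleophile toward O4. In the forecaster's view the sulfur lone pair would push into the weak peroxide bond. The forecaster expected the trifluoromethyl group to withdraw electron density and weaken that bond. It reasoned that O4 should become more electrophilic and that the departing fragment should be an excellent leaving group. The forecaster concluded that these effects should lower the barrier below that of a plain alkyl peracid. The forecaster also expected a transition state reached early. The peroxide bond should be only partly stretched at that point, and the new sulfur-oxygen bond should still be long. The proton should have hardly begun to leave O4, so the bond from O4 to H4 should be only slightly elongated. The forecaster judged that S2-O4 should lie beyond the eventual sulfoxide bond length and that it should still be within bonding range.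

The calculation now takes up these questions one at a time. For the energies that come, the level is ωB97M-V/def2-TZVP//B3LYP-D3(BJ)/def2-SVP in the gas phase, the energies are given in enthalpy and a barrier is counted from the separated molecules, unless something else is named. The climb to the saddle point is the natural place to begin, and the calculation gives a 6.0 kcal/mol barrier at ωB97M-V/def2-TZVP//B3LYP-D3(BJ)/def2-SVP in the gas phase, in enthalpy, above the separated molecules. The blind forecast of 12.0 kcal/mol for the barrier in enthalpy above the separated molecules at ωB97M-V/def2-TZVP//B3LYP-D3(BJ)/def2-SVP in the gas phase lies 6.0 kcal/mol over the calculated value. Across this saddle point the path runs in one stage, with a single imaginary frequency of 277i cm-1. The motion in that mode can be read bond by bond. S2-O4 makes up 54% of the stretching of the four forming and breaking bonds in the imaginary mode, and O4-O7 makes up 44% of the stretching of the four forming and breaking bonds in the imaginary mode. For the two bonds at the proton, O4-H4 makes up 0% of the stretching of the four forming and breaking bonds in the imaginary mode, and H4-O5 makes up 2% of the stretching of the four forming and breaking bonds in the imaginary mode.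

Next come the lengths of the bonds that change. The optimised structures put S2-O4 at 1.54 Å at the product end of the path and S2-O4 at 2.24 Å at the transition state. The forecast of 2.05 Å for S2-O4 is 0.19 Å shorter than the calculated value. For the bond that holds the proton, the structures give O4-H4 at 0.99 Å at the reactant end of the path and O4-H4 at 0.99 Å at the transition state. The forecast of 1.02 Å for O4-H4 is 0.03 Å longer than the calculated value and counts as a hit. The remaining two bonds complete the geometry. The peroxide bond shows O4-O7 at 1.43 Å at the reactant end of the path and O4-O7 at 1.76 Å at the transition state. The proton's new partner shows H4-O5 at 1.03 Å at the product end of the path and H4-O5 at 1.80 Å at the transition state.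

The step as a whole also needs its energy balance, and the calculation gives a -48.1 kcal/mol reaction energy at ωB97M-V/def2-TZVP//B3LYP-D3(BJ)/def2-SVP in the gas phase, in enthalpy, between the separate, relaxed molecules of the two sides. The cost of reaching the saddle point can be viewed partner by partner. The electronic distortion energy of partner B at B3LYP-D3(BJ)/def2-SVP in the gas phase, 19.8 kcal/mol, is larger than that of partner A, 2.4 kcal/mol. Against that cost stands an electronic interaction energy of -28.2 kcal/mol between the two distorted partners at the transition state at B3LYP-D3(BJ)/def2-SVP in the gas phase.

The frontier orbitals give the electronic setting of the encounter. The two orbitals that face each other are the HOMO of partner A at -6.0 eV at B3LYP-D3(BJ)/def2-SVP and the LUMO of partner B at -1.7 eV at B3LYP-D3(BJ)/def2-SVP. The gap from the HOMO of partner A to the LUMO of partner B at B3LYP-D3(BJ)/def2-SVP, 4.4 eV, is smaller than the gap from the HOMO of partner B to the LUMO of partner A at B3LYP-D3(BJ)/def2-SVP, 7.9 eV. For the electron count in the calculation, charges are IAO charges and bond orders are Wiberg bond orders in the IAO basis, at B3LYP-D3(BJ)/def2-SVP. The charge moved between the partners comes next: partner A has given up 0.39 e of charge at the transition state, and partner B has taken up 0.39 e of charge at the transition state. The sulfide side shows 0.10 e on S2 at the reactant end of the path and 0.35 e on S2 at the transition state. The peracid side shows -0.15 e on O7 at the reactant end of the path and -0.30 e on O7 at the transition state.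

The last question is how far each bond has come at the saddle point. The structure there carries a bond order of 0.38 for S2-O4 and a bond order of 0.09 for H4-O5. In the peracid unit, the bond order of O4-H4 at the transition state, 0.76, is larger than that of O4-O7, 0.57. The carbon-oxygen bonds at C3 show a bond order of 1.30 for O7-C3 at the transition state and a bond order of 1.65 for C3-O5. In bond order, S2-O4 has covered 33% of the way to its product bond order, and O4-O7 has covered 42% of the way to its product bond order. At the proton, H4-O5 has covered 11% of the way to its product bond order, and O4-H4 has covered 1% of the way to its product bond order. Over the whole set, on average the four forming and breaking bonds stand at 22% of their change in bond order. The blind forecast that the transition state would be early holds: this is an early transition state.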